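`[H]/N=[C:7]1\[C-:5](O)[C@@H:1](C)[N@@H+:3]1C`

The atoms at which the bonds change form a ring of four: C1, N3, C7 and C5. In the reactant `[H]/N=[C:7]1\[C-:5](O)[C@@H:1](C)[N@@H+:3]1C` this ring is a real one, drawn with four single bonds. N3 is an ammonium nitrogen that carries a methyl group and a hydrogen and bears the formal positive charge. C5 carries the hydroxyl group and the formal negative charge. C1 is the ring carbon with the methyl substituent, and C7 holds the exocyclic imine nitrogen. The two formal charges therefore stand on ring atoms that face each other across the ring, each of them joined to both C1 and C7.

In the product `[H]/N=[C:7](\[C:5](O)=[CH:1]/C)[NH:3]C` the ring is gone and so are the formal charges. N3-C1 breaks. C5-C1 rises to a double bond, so that the hydroxyl-bearing carbon becomes one end of an alkene whose other end is C1. N3 stays attached to C7 as a neutral methylamino group, and the imine at C7 is drawn unchanged. As drawn, then, only one bond is cut and one bond changes its multiplicity; the chain that results runs from N3 through C7 and C5 to C1.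

Three questions can be put to the calculated path. How many stages does the ring opening have? Where in the course of the bond changes does the transition state lie? How long is the breaking bond there, and how long at the product end?

Some conventions come first. In what follows, by bond order is meant the Wiberg bond order in the IAO basis, by charge the IAO charge. For the energies, barriers are counted from the minimum at the reactant end of the path; unless something else is named they are given in electronic energy, in the gas phase, at B3LYP-D3(BJ)/def2-SVP.

On the number of stages the calculation is plain: the path has a single stage. As for the position of the saddle point, the transition state lies at 33% of the stretch of the path in which the bonds change, and judged by how far the bond changes have come, the transition state is early.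

The thing to look at in the molecule at this place is the separation of the ammonium nitrogen from the methyl-bearing carbon. According to the calculation, 33% into the stretch of the path in which the bonds change, the electronic energy at B3LYP-D3(BJ)/def2-SVP in the gas phase stands at 15.4 kcal/mol above the minimum at the reactant end of the path; N3-C1 is 1.90 Å long (bond order 0.56). For the ring opening the calculation gives a barrier of 15.4 kcal/mol in electronic energy above the minimum at the reactant end of the path at B3LYP-D3(BJ)/def2-SVP in the gas phase. A single-point treatment on the same geometries gives a barrier of 18.7 kcal/mol in electronic energy above the minimum at the reactant end of the path at ωB97M-V/def2-TZVP//B3LYP-D3(BJ)/def2-SVP in the gas phase.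

Beyond the saddle point the same bond remains the one to follow. For the progress of the cleavage the calculation finds that N3-C1 is half changed at 41% of the stretch of the path in which the bonds change.

What remains is the product end, where the question is how much of the contact between N3 and C1 survives and where the energy stands relative to the closed ring. The calculation finds that 99% into the stretch of the path in which the bonds change, the electronic energy at B3LYP-D3(BJ)/def2-SVP in the gas phase stands at -13.8 kcal/mol above the minimum at the reactant end of the path; N3-C1 is 2.38 Å long (bond order 0.06).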